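The forecaster thought first of charge: to the forecaster, `C/[C-]=[NH+]/NN` was a species with separated formal charges that should collapse readily into two neutral fragments. Look at the drawing yourself, with labels: `C/[C-:3]=[NH+:4]/[NH:1][NH2:7]`. C3 carries the formal negative charge and N4 the positive one. N4 is bonded to N1, N1 to N7, and N7 holds H7. What has to happen to reach `[H]/[N:4]=[CH:3]\C` and `[H]/[N:7]=[N:1]\[H]`? H7 goes over to carbon, so C3-H7 forms and N7-H7 breaks, and the link N4-N1 breaks. Count the reacting atoms, C3, N4, N1, N7 and H7, and you have a ring of five.

How did the forecaster get from there to a barrier? The forecaster reasoned that a ring of this size would cost something compared with a roomier one. Against that cost, it reasoned that the negative carbon should take up H7 eagerly. The forecaster held that the link between N4 and N1 should be weak, and that its loss would cancel the formal charges. The forecaster expected the methyl group on C3 to help the capture of H7 slightly. From all this the forecaster expected energy to be released and guessed a barrier of middling height.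

And the look of the saddle point? The forecaster argued that the release of energy and the reorganisation of three bonds in a tight ring should balance out. It therefore expected a central transition state. The forecaster pictured H7 somewhat past the midpoint of its journey, with the bond to N7 clearly stretched and the bond to C3 already closing in.

Now to the geometry. At the start the calculation gives an N7-H7 distance of 1.02 Å at the reactant end of the path and an N4-N1 distance of 1.45 Å. At the saddle point it gives 1.73 Å for C3-H7 and 1.11 Å for N7-H7 and 1.97 Å for N4-N1 at the transition state. What moves in the imaginary mode? The calculation finds a single imaginary frequency of 397i cm-1, and C3-H7 makes up 81% of the stretching of the three forming and breaking bonds in the imaginary mode.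

How far has each bond changed? A word on terms: the charges are IAO charges and the bond orders are of Wiberg's kind, in the IAO basis, at B3LYP-D3(BJ)/def2-SVP. The calculation finds that C3-H7 stands at 24% of its change in bond order at the transition state and that N7-H7 stands at 25% of its change in bond order. For the third bond, N4-N1 stands at 55% of its change in bond order. By the calculation, on average the three forming and breaking bonds stand at 35% of their change in bond order, and the path has a single stage.

How high is the climb? A note on the energies: what follows is electronic energy at ωB97M-V/def2-TZVP on geometries from B3LYP-D3(BJ)/def2-SVP in the gas phase wherever nothing else is named, with each barrier counted from the minimum at the reactant end of the path. The calculation gives a barrier of 23.2 kcal/mol in electronic energy above the minimum at the reactant end of the path at ωB97M-V/def2-TZVP//B3LYP-D3(BJ)/def2-SVP in the gas phase. For the whole step it gives a reaction energy of -30.0 kcal/mol in electronic energy between the minima at the two ends of the path at ωB97M-V/def2-TZVP//B3LYP-D3(BJ)/def2-SVP in the gas phase.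

Take the guesses one at a time. On the barrier: the blind forecast of 22.0 kcal/mol for the barrier in electronic energy above the minimum at the reactant end of the path at ωB97M-V/def2-TZVP//B3LYP-D3(BJ)/def2-SVP in the gas phase came out 1.2 kcal/mol too low, which counts as a hit. On the place of the saddle point along the path: the blind forecast that the transition state would be central does not hold: the saddle point is early. On the bond to carbon: the blind forecast of 1.45 Å for C3-H7 at the transition state came out 0.28 Å too short. On the bond to nitrogen: the forecast of 1.25 Å for N7-H7 came out 0.14 Å too long, which counts as a hit.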